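In `CO[CH2:7][C@H:3](C)[O:6][C:9](SC)=[S:5]>>CO/[CH:7]=[CH:3]\C.CS[C:9](=[O:6])[SH:5]`, a methoxy group and H7 sit on C7, while the neighbouring C3 bears a methyl group and O6. O6 belongs to a xanthate group: it links C3 to C9, which carries S5 as a thiocarbonyl sulfur and also a methylthio group. C3 is a stereocentre as drawn. The step drawn here, read from left to right, is a Chugaev elimination. The left side is one open-chain molecule, `CO[CH2:7][C@H:3](C)[O:6][C:9](=[S:5])SC`, and the right side holds two, `C/[CH:3]=[CH:7]\OC` and `CS[C:9](=[O:6])[SH:5]`. The first product is an enol ether, with the methoxy and methyl groups drawn cis across the new double bond between C7 and C3, and the stereocentre is gone. The second product is a dithiocarbonate in which C9 bears O6 as a carbonyl oxygen and S5 as a thiol sulfur. H7 passes from C7 to S5: the H7-S5 bond forms and the H7-C7 bond breaks. The C3-O6 bond also breaks. C7-C3 rises to a double bond, O6-C9 rises to a double bond, and C9-S5 drops to a single bond. At the transition state, the reacting atoms H7, C7, C3, O6, C9 and S5 form a ring of six atoms.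

By reaction energy is meant the difference between the separate, relaxed molecules of the two sides; the comparison is of electronic energies in the gas phase; both levels are run on one set of geometries, from B3LYP-D3(BJ)/def2-SVP. This step's reaction energy is 12.4 kcal/mol at B3LYP-D3(BJ)/def2-SVP and 7.1 kcal/mol at B3LYP-D3(BJ)/def2-TZVP; the shift is -5.3 kcal/mol. For this class (148 counted steps), the shift has a median of -5.9 kcal/mol, eight of ten from -7.3 kcal/mol to -5.0 kcal/mol; among those counted, this step lies inside that span. For a further step in this class, the reaction energy at B3LYP-D3(BJ)/def2-TZVP is estimated as the one at B3LYP-D3(BJ)/def2-SVP less 5.9 kcal/mol, usually to within 1.4 kcal/mol, as far as that span reaches from the median; the margin tells how well the one level can stand in for the other in this class, not how accurate either is. Applied to this step, the rule turns 12.4 kcal/mol into 6.5 kcal/mol (less 5.9 kcal/mol); the value computed at B3LYP-D3(BJ)/def2-TZVP is 7.1 kcal/mol; 0.6 kcal/mol apart, inside the margin.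

How often such an estimate holds was counted on some computed cases of the class; for further cases it may hold less often.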